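`N#C/[CH:7]=[CH:2]\[CH:6]=[CH2:1].FC(F)(F)[CH:5]=[O:9]>>N#C[C@H:7]1[CH:2]=[CH:6][CH2:1][C@@H:5](C(F)(F)F)[O:9]1`

`CC(=O)O/[CH:7]=[CH:2]\[CH:6]=[CH2:1].FC(F)(F)[CH:5]=[O:9]>>CC(=O)O[C@H:7]1[CH:2]=[CH:6][CH2:1][C@@H:5](C(F)(F)F)[O:9]1`

The two reactions drawn here belong to one class: read from left to right, each is a hetero-Diels-Alder reaction of a diene with a heterodienophile.

The two structures differ in one group, the one on C7: the cyano member carries a cyano group there, bound through its carbon, and the acetoxy member carries an acetoxy group, bound through its ester oxygen. In each member the diene is an open chain of four carbons, C1, C6, C2 and C7, with the double bonds C1-C6 and C2-C7 joined by the single bond C6-C2; C1 is a methylene end and C7 is the substituted end. The partner in both is trifluoroacetaldehyde, whose C5-O9 double bond serves as the heterodienophile and whose C5 bears a trifluoromethyl group. Two new bonds form, C1-C5 and C7-O9, and no bond breaks as drawn. C1-C6, C2-C7 and C5-O9 each drop to a single bond, and C6-C2 rises to a double bond. The varied group thus sits directly on an atom that gains a bond. Each product is a six-membered ring of O9, C7, C2, C6, C1 and C5, in which O9 links C7, still bearing the varied group, to C5, still bearing the trifluoromethyl group.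

No lower barrier is named where the two lie within 1.0 kcal/mol; the zero of both barriers is the separated molecules; the level B3LYP-D3(BJ)/def2-SVP and the gas phase hold for every barrier here; no structure is optimised anew for the other kind of energy: geometries and harmonic frequencies are those of B3LYP-D3(BJ)/def2-SVP; for the free energies every molecule counts as an ideal gas at 1 atm and 298.15 K; two freely moving molecules have become one body at the saddle point, which trades translation and rotation for vibration, and the free energy counts this trade where the electronic energy does not.

In electronic energy the calculation gives 19.0 kcal/mol for the cyano member and 10.0 kcal/mol for the acetoxy member, a gap of 9.0 kcal/mol with the acetoxy member as the lower.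

For the cyano member the barrier in free energy is 34.7 kcal/mol, for the acetoxy member it is 26.8 kcal/mol; between the two lies a gap of 7.9 kcal/mol, the acetoxy member being the lower.

Going from electronic energy to free energy, the barrier of the cyano member moves by +15.7 kcal/mol, that of the acetoxy member by +16.8 kcal/mol; taken as the acetoxy member's barrier less the cyano member's, the gap is -9.0 kcal/mol in electronic energy and -7.9 kcal/mol in free energy, a move of 1.1 kcal/mol.

Taking the counted pairs of the class together, 509 pairs of 516 reactions, a gap moves by 0.4 kcal/mol in the median where a barrier moves by 15.2 kcal/mol (sizes alone), and by 0.7 kcal/mol or less in eight pairs of ten; of the 357 pairs whose gap is called in electronic energy, the order is kept in free energy by 325, turned round by none and too close to call for 32; this pair is one of those counted.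

For a further pair of this class, carry the gap over from electronic energy to free energy unchanged and allow 0.7 kcal/mol, which covers eight cases of ten; against a gap's 0.4 kcal/mol, a barrier's own median move is 15.2 kcal/mol: twice as much or more; how true the harmonic treatment is lies outside these numbers.

The gap of this pair moves by 1.1 kcal/mol, which lies beyond the 0.7 kcal/mol of eight in ten; the pair's order holds: the acetoxy member has the lower barrier in electronic energy and in free energy.

How often such an estimate holds was counted on some computed cases of the class; for further cases it may hold less often.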